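Before any number is trusted, what do the drawn structures themselves say? The reactant `C(CC[CH:7]=[CH2:6])C/[CH:9]=[CH:4]/[CH:8]=[CH2:2]` is one open chain. At one end stands a butadiene unit, C2, C8, C4 and C9 in a row; C2 is a terminal methylene and C9 carries the chain. At the other end stands a terminal alkene, C6-C7, with C6 as the methylene end and C7 carrying the chain. Four methylene groups link C9 to C7. Apart from hydrogen and this saturated tether, nothing sits on the reacting carbons.

What must change to reach the product `C1CC[C@@H:7]2[C@H:9](C1)[CH:4]=[CH:8][CH2:2][CH2:6]2`? C2-C6 forms and C9-C7 forms, so two rings close in the same step: a six-membered ring of the reacting atoms, and a second six-membered ring made of C9, C7 and the four tether carbons. C2-C8 drops to a single bond, C4-C9 drops to a single bond, C6-C7 drops to a single bond, and C8-C4 rises to a double bond. C7 and C9 become the ring-fusion carbons, and the shape of the transition state is cis.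

How high is the saddle point, and from where is that height counted? A convention has to be fixed before an energy means anything: barriers are counted from the reactant at its lowest located minimum; unless something else is named they are given in electronic energy, in the gas phase, at B3LYP-D3(BJ)/def2-SVP. On its own geometries the calculation gives a 20.4 kcal/mol barrier in electronic energy above the reactant at its lowest located minimum at B3LYP-D3(BJ)/def2-SVP in the gas phase. For the whole step it gives a reaction energy of -40.9 kcal/mol in electronic energy between the separate, relaxed molecules of the two sides at B3LYP-D3(BJ)/def2-SVP in the gas phase.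

A sceptic then asks how much of that barrier belongs to the molecule and how much to the choice of level. What happens when the functional is kept and only the basis set is exchanged? According to the calculation, going from B3LYP-D3(BJ)/def2-SVP to B3LYP-D3(BJ)/def2-TZVP//B3LYP-D3(BJ)/def2-SVP, in electronic energy in the gas phase, raises the barrier, counted from the reactant at its lowest located minimum, by 3.4 kcal/mol. What does a different functional in the original basis set do? Here going from B3LYP-D3(BJ)/def2-SVP to M06-2X/def2-SVP//B3LYP-D3(BJ)/def2-SVP, in electronic energy in the gas phase, raises the barrier, counted from the reactant at its lowest located minimum, by 2.1 kcal/mol. A third functional in that same basis set is the next test, and going from B3LYP-D3(BJ)/def2-SVP to ωB97X-D/def2-SVP//B3LYP-D3(BJ)/def2-SVP, in electronic energy in the gas phase, raises the barrier, counted from the reactant at its lowest located minimum, by 3.5 kcal/mol. And that functional with the other basis set? In this case going from B3LYP-D3(BJ)/def2-SVP to ωB97X-D/def2-TZVP//B3LYP-D3(BJ)/def2-SVP, in electronic energy in the gas phase, raises the barrier, counted from the reactant at its lowest located minimum, by 6.7 kcal/mol. One functional remains, and for it going from B3LYP-D3(BJ)/def2-SVP to ωB97M-V/def2-TZVP//B3LYP-D3(BJ)/def2-SVP, in electronic energy in the gas phase, raises the barrier, counted from the reactant at its lowest located minimum, by 5.7 kcal/mol. Which barriers stand behind these shifts? Set side by side, with the saddle point and the minima on both sides kept as optimised at B3LYP-D3(BJ)/def2-SVP, the barrier in electronic energy above the reactant at its lowest located minimum in the gas phase comes to 23.8 kcal/mol at B3LYP-D3(BJ)/def2-TZVP, 22.6 kcal/mol at M06-2X/def2-SVP, 26.1 kcal/mol at ωB97M-V/def2-TZVP, 23.9 kcal/mol at ωB97X-D/def2-SVP, 27.2 kcal/mol at ωB97X-D/def2-TZVP and 20.4 kcal/mol at B3LYP-D3(BJ)/def2-SVP.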